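Student: When someone quotes the barrier of this step, which number do they mean?

Tutor: Start with the drawing, `CN=[C:5]=[N:4]C1CCCC1.[O:1]=[CH:6][OH:7]>>C/N=[C:5](/[NH:4]C1CCCC1)[O:1][CH:6]=[O:7]`. C5 is the central carbon of the carbodiimide. N4, bonded to it, carries the cyclopentyl group, and the other nitrogen on C5 carries a methyl group. On the acid, C6 bears one hydrogen, the doubly bonded O1, and O7, which holds H7. Reading across the arrow, N4-H7 and C5-O1 form and O7-H7 breaks. N4-C5 drops to a single bond, O1-C6 drops to a single bond, and C6-O7 rises to a double bond. As drawn, from left to right, this step is an addition of a carboxylic acid to a carbodiimide over a ring of six, giving the O-acylisourea.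

So there is one saddle point between these two ends. How high is it, in which kind of energy, and counted from where? What follows is electronic energy at ωB97M-V/def2-TZVP on geometries from B3LYP-D3(BJ)/def2-SVP in the gas phase, with each barrier counted from the separated molecules, wherever nothing else is named. On that convention the step has a 4.8 kcal/mol barrier in electronic energy above the separated molecules at ωB97M-V/def2-TZVP//B3LYP-D3(BJ)/def2-SVP in the gas phase.

Now go through the kinds of energy one at a time. Bring in the zero-point term and the step has a 4.6 kcal/mol barrier in electronic energy with zero-point energy above the separated molecules at ωB97M-V/def2-TZVP//B3LYP-D3(BJ)/def2-SVP in the gas phase. Enthalpy comes next, with a 4.0 kcal/mol barrier in enthalpy above the separated molecules at ωB97M-V/def2-TZVP//B3LYP-D3(BJ)/def2-SVP in the gas phase.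

The next quantity is the one that enters the rate constant in transition state theory: the cost of reaching the saddle point from the starting species with the thermal and entropy terms counted in.

The calculation places a 17.1 kcal/mol barrier in free energy (harmonic, 1 atm) above the separated molecules at ωB97M-V/def2-TZVP//B3LYP-D3(BJ)/def2-SVP in the gas phase on that scale. The low modes can be handled another way, and then the step has a 17.2 kcal/mol barrier in free energy (low modes after Grimme, 1 atm) above the separated molecules at ωB97M-V/def2-TZVP//B3LYP-D3(BJ)/def2-SVP in the gas phase. The standard state is the next choice, and here the step has a 15.3 kcal/mol barrier in free energy (low modes after Grimme, 1 M) above the separated molecules at ωB97M-V/def2-TZVP//B3LYP-D3(BJ)/def2-SVP in the gas phase. The harmonic treatment at that standard state gives a 15.2 kcal/mol barrier in free energy (harmonic, 1 M) above the separated molecules at ωB97M-V/def2-TZVP//B3LYP-D3(BJ)/def2-SVP in the gas phase.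

Then there is the starting point of the count. The other zero is the complex that the two molecules form. From there, the saddle point has a 15.8 kcal/mol barrier in electronic energy above the complex of the two partners at ωB97M-V/def2-TZVP//B3LYP-D3(BJ)/def2-SVP in the gas phase. The same zero, taken in free energy, gives a 15.5 kcal/mol barrier in free energy (low modes after Grimme, 1 atm) above the complex of the two partners at ωB97M-V/def2-TZVP//B3LYP-D3(BJ)/def2-SVP in the gas phase.

How far apart do the two zeros lie with the method used for the geometries? Counted from the complex of the two partners the barrier in electronic energy at B3LYP-D3(BJ)/def2-SVP in the gas phase is 15.8 kcal/mol higher than counted from the separated molecules. Keep basis-set superposition in mind: with a double-zeta basis, partners that sit close use each other's basis functions, so the complex and the saddle point both come out a few kcal/mol too low relative to the separated molecules.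

Where does the step lead? The step has a reaction energy that comes to -4.0 kcal/mol in electronic energy between the minima at the two ends of the path at B3LYP-D3(BJ)/def2-SVP in the gas phase. The path shows a reaction energy that comes to -6.2 kcal/mol in electronic energy between the minima at the two ends of the path at ωB97M-V/def2-TZVP//B3LYP-D3(BJ)/def2-SVP in the gas phase.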